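Across `COc1cc(C2=N[C@H](C[OH:7])CS2)c(O)c2ccccc12.Cn1cc[n+:8]([C:1](C)=O)c1.CC(=O)[O-:3]>>COc1cc(C2=N[C@H](C[O:7][C:1](C)=O)CS2)c(O)c2ccccc12.CC(=O)[OH:3].Cn1cc[n:8]c1`, the bonds O7-C1 and H7-O3 form and the bonds C1-N8 and O7-H7 break. The drawing shows an acyl transfer from an acyl imidazolium ion to an alcohol, with a carboxylate taking the proton. The substrate contains a five-membered ring with one sulfur atom and one nitrogen atom, and that ring carries a hydroxymethyl group on its stereocentre. The oxygen of this group is O7, and its hydrogen is H7. A second hydroxyl group stands on the naphthalene unit of the substrate, and it carries no label in the reaction. In the acetyl methylimidazolium, C1 is the carbonyl carbon, bonded to a methyl group, to the carbonyl oxygen and to N8 of the positively charged ring. The acetate supplies O3, which bears the negative formal charge as drawn. In the products, C1 stands on O7 in an ester group, the former H7 stands on O3 in acetic acid, and N8 is a neutral ring nitrogen of the methylimidazole.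

How long are the four bonds at the saddle point, and which oxygen holds H7 there, O3 or O7? On the reactant side stand C1-N8 at 1.44 Å at the start of the path and O7-H7 at 1.00 Å in the path's first minimum. The saddle point shows 2.05 Å for O7-C1 and 1.16 Å for H7-O3 and 1.50 Å for C1-N8 and 1.25 Å for O7-H7. On the product side stand O7-C1 at 1.36 Å at the path's end and H7-O3 at 0.98 Å at the path's end. On the bonding in these structures, GFN2-xTB provided the bond orders, of Wiberg's kind. How much bonding does C1 share with O7 and N8 in the transition structure, and how much does H7 share with its two oxygens? The two bonds at C1 show a bond order of 0.27 for O7-C1 at the saddle and a bond order of 0.85 for C1-N8. The two bonds at H7 show a bond order of 0.49 for H7-O3 and a bond order of 0.34 for O7-H7.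

How high is the barrier of this step, and where does the step finish? Both energies and geometries were obtained with OrbMol v2, which is a neural network potential. The potential was built to copy ωB97M-V/def2-TZVPD. A small network trained on similar steps at the potential's target DFT level corrected each electronic energy. For the energies, the scale is gas-phase electronic energy, from the path's first minimum; at the reactant end the molecules lie together as one complex. In the calculation, the step has a barrier of 7.4 kcal/mol. The step closes with a -23.5 kcal/mol reaction energy between the minima at either end, the products staying together as one complex. The start is one located arrangement of the partners, in one conformer, which need not be the lowest. Zero-point energy is left out of the electronic energies, and a hydrogen moves in this step. The path ends with the imidazole off the carbon, and a shallow adduct in between cannot be ruled out at the reference level.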